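`COC(=O)c1ccc([C:6](=[O:3])[N:7](C)[SiH3:9])cc1`

Look at the group on C6, the one position that varies in this class's case. Six groups are tried there: 4-(methoxycarbonyl)phenyl, 4-acetylphenyl, 4-fluorophenyl, tert-butyl, 4-chlorophenyl and 3-(trifluoromethyl)phenyl. What stays the same? Every member has a methyl group and a silyl group on N7, and an oxygen, O3, on C6.

What does the reaction do? Take the 4-(methoxycarbonyl)phenyl member as your drawing: `COC(=O)c1ccc([C:6](=[O:3])[N:7](C)[SiH3:9])cc1>>COC(=O)c1ccc(/[C:6]([O:3][SiH3:9])=[N:7]\C)cc1`. Read it from left to right. The silyl group travels from nitrogen to oxygen: Si9-O3 forms and Si9-N7 breaks. N7-C6 rises to a double bond and C6-O3 drops to a single bond. Check this on the product, `C/N=C(/O[SiH3])c1ccc(C(=O)OC)cc1`, where silicon now sits on oxygen and nitrogen keeps its methyl group. All six members make these same changes, on atoms with the same labels.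

Now, what differs, and where does it sit relative to the reacting atoms? In every member the varied group is joined to C6 through one of its own carbons. Sort the six by that carbon. In five it is a ring carbon of a benzene ring. In the tert-butyl member it is a saturated carbon bearing three methyl groups. Of the five rings, four carry their substituent para to C6, and 3-(trifluoromethyl)phenyl carries it meta. Of those four, two substituents hold a carbonyl group of their own, the ester and the acetyl group, and two are a single halogen atom, fluorine and chlorine.

That leaves you with some open questions. How high is the barrier in each member? Does anything else change along with it?

One convention for all that comes: unless something else is named, an energy here is an electronic energy at ωB97M-V/def2-TZVP on geometries from B3LYP-D3(BJ)/def2-SVP in the gas phase, and a barrier is counted from the reactant at its lowest located minimum. Begin with the two rings that hold a carbonyl group. In the calculation, the barrier in electronic energy above the reactant at its lowest located minimum at ωB97M-V/def2-TZVP//B3LYP-D3(BJ)/def2-SVP in the gas phase for the 4-(methoxycarbonyl)phenyl member, 10.4 kcal/mol, and that for the 4-acetylphenyl member, 10.3 kcal/mol, are about the same. Now pair the fluorine ring with the saturated carbon: the barrier in electronic energy above the reactant at its lowest located minimum at ωB97M-V/def2-TZVP//B3LYP-D3(BJ)/def2-SVP in the gas phase for the 4-fluorophenyl member, 9.8 kcal/mol, and that for the tert-butyl member, 8.9 kcal/mol, are about the same. The remaining two go side by side as well: the barrier in electronic energy above the reactant at its lowest located minimum at ωB97M-V/def2-TZVP//B3LYP-D3(BJ)/def2-SVP in the gas phase for the 4-chlorophenyl member, 10.0 kcal/mol, and that for the 3-(trifluoromethyl)phenyl member, 10.5 kcal/mol, are about the same. Across all six, the computed barriers span a range of 1.6 kcal/mol between the lowest and the highest value of the barrier in electronic energy above the reactant at its lowest located minimum at ωB97M-V/def2-TZVP//B3LYP-D3(BJ)/def2-SVP in the gas phase in the series.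

Does the reaction energy change from member to member along with the barrier? The two carbonyl rings come out at a reaction energy for the 4-(methoxycarbonyl)phenyl member of 3.0 kcal/mol in electronic energy between the separate, relaxed molecules of the two sides at ωB97M-V/def2-TZVP//B3LYP-D3(BJ)/def2-SVP in the gas phase and a reaction energy for the 4-acetylphenyl member of 3.1 kcal/mol in electronic energy between the separate, relaxed molecules of the two sides at ωB97M-V/def2-TZVP//B3LYP-D3(BJ)/def2-SVP in the gas phase. The two halogen rings show a reaction energy for the 4-fluorophenyl member of 3.1 kcal/mol in electronic energy between the separate, relaxed molecules of the two sides at ωB97M-V/def2-TZVP//B3LYP-D3(BJ)/def2-SVP in the gas phase and a reaction energy for the 4-chlorophenyl member of 3.1 kcal/mol in electronic energy between the separate, relaxed molecules of the two sides at ωB97M-V/def2-TZVP//B3LYP-D3(BJ)/def2-SVP in the gas phase. Beside them stand a reaction energy for the 3-(trifluoromethyl)phenyl member of 3.1 kcal/mol in electronic energy between the separate, relaxed molecules of the two sides at ωB97M-V/def2-TZVP//B3LYP-D3(BJ)/def2-SVP in the gas phase and a reaction energy for the tert-butyl member of 4.1 kcal/mol in electronic energy between the separate, relaxed molecules of the two sides at ωB97M-V/def2-TZVP//B3LYP-D3(BJ)/def2-SVP in the gas phase.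

And the saddle point itself, how far along is it? Here bond orders are Wiberg bond orders in the IAO basis and charges are IAO charges, at B3LYP-D3(BJ)/def2-SVP. The transition state is central in all six members. Take one ring and the saturated carbon as your two samples. For the ring, the two forming and breaking bonds have made 53% of their change in bond order on average at the transition state of the 4-(methoxycarbonyl)phenyl member. For the saturated carbon, the two forming and breaking bonds have made 53% of their change in bond order on average at the transition state of the tert-butyl member.

How evenly do the bonds change in those two? The calculation arrives at a synchronicity of 0.87 at the transition state of the 4-(methoxycarbonyl)phenyl member and a synchronicity of 0.88 at the transition state of the tert-butyl member.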